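`O=[C:9]=[CH:8]Br.CC(C)[CH:7]=[O:1]`

Let us stand at the board with the two drawn structures and nothing else. The forecaster reasoned that the central carbon C9 should be strongly electrophilic, with an oxygen on one side and a bromine-bearing carbon on the other. To fix the names, partner A is `O=[C:9]=[CH:8]Br`, which bears C8 and C9, and partner B is `CC(C)[CH:7]=[O:1]`, which bears O1 and C7. The product as drawn holds a four-membered ring. C8-C7 and C9-O1 are the two new bonds, and we ask how they come into being.

The forecaster expected O1 to be the nucleophilic end of partner B. It expected the attack to begin with O1 moving onto C9, so that C9-O1 would be well along at the transition state. The forecaster expected C8-C7 to lag and stay long, since C7 would have to pyramidalize and C8 would turn nucleophilic only once the attack of O1 had built up negative character there. The forecaster concluded that an average of the advanced oxygen bond and the long carbon bond should place the transition state midway, and it called that central. It expected the bromine on C8 to make partner A more reactive than a plain alkyl ketene, and it expected a barrier somewhat beneath that of a parent ketene.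

Now we open the calculation and walk along the path from the separated partners. The path runs in one stage, and the saddle point has a single imaginary frequency of 318i cm-1.

Take the carbon-carbon contact at that saddle point: the optimised structure has a C8-C7 distance of 2.50 Å at the transition state. The forecast of 2.35 Å for C8-C7 was 0.15 Å too short, which counts as a hit. Moving to the other new bond, we read a C9-O1 distance of 1.57 Å. The forecast of 1.85 Å for C9-O1 was 0.28 Å too long. The two bonds finish the path with a C8-C7 distance of 1.55 Å at the product end of the path and a C9-O1 distance of 1.36 Å. Which bond carries the motion over the saddle point? Here, of the stretching of the two forming bonds in the imaginary mode, C8-C7 makes up 55%, and of the stretching of the two forming bonds in the imaginary mode, C9-O1 makes up 45%.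

We need a scale next. The bond orders are of Wiberg's kind, in the IAO basis and the charges are IAO charges, at B3LYP-D3(BJ)/def2-SVP. On it the saddle point has C8-C7 with a bond order of 0.30 at the transition state and C9-O1 with a bond order of 0.64. Beside them we write C8-C9 with a bond order of 1.32 and C7-O1 with a bond order of 1.38. Counted as progress, C8-C7 has covered 31% of the way to its product bond order, and C9-O1 has covered 61% of the way to its product bond order. On average the two forming bonds stand at 46% of their change in bond order, with a synchronicity of 0.67 at the transition state. The blind forecast that the transition state would be central holds: this is a central transition state. Setting the two new bonds side by side, at the transition state, C9-O1 is further along than C8-C7.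

Next we ask where the charge has gone: partner A has taken up 0.19 e of charge at the transition state, and partner B has given up 0.19 e of charge at the transition state. Among the frontier orbitals, the gap from the HOMO of partner A to the LUMO of partner B at B3LYP-D3(BJ)/def2-SVP, 5.8 eV, is larger than the gap from the HOMO of partner B to the LUMO of partner A at B3LYP-D3(BJ)/def2-SVP, 4.6 eV.

Now we turn to energies, and we fix the convention on the board: the level is ωB97M-V/def2-TZVP//B3LYP-D3(BJ)/def2-SVP in the gas phase and the energies are given in electronic energy, unless something else is named; a barrier is counted from the separated molecules. Getting the partners into shape has a price: the electronic distortion energy of partner A at B3LYP-D3(BJ)/def2-SVP in the gas phase, 33.0 kcal/mol, is larger than that of partner B, 7.7 kcal/mol. Against that price stands an electronic interaction energy of -20.5 kcal/mol between the two distorted partners at the transition state at B3LYP-D3(BJ)/def2-SVP in the gas phase. The step as a whole comes with a reaction energy of -36.9 kcal/mol in electronic energy between the separate, relaxed molecules of the two sides at ωB97M-V/def2-TZVP//B3LYP-D3(BJ)/def2-SVP in the gas phase. We also try a continuum around the molecules: going from the gas phase to the SMD (solvation model based on density) continuum model of acetonitrile at B3LYP-D3(BJ)/def2-SVP, in electronic energy, lowers the barrier, counted from the separated molecules, by 1.3 kcal/mol.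

That leaves the climb itself, back in the isolated molecules. Keeping the structures of the saddle point and of the minima on both sides as B3LYP-D3(BJ)/def2-SVP gave them, the barrier in electronic energy above the separated molecules in the gas phase is 20.3 kcal/mol at B3LYP-D3(BJ)/def2-SVP, 19.0 kcal/mol at B3LYP-D3(BJ)/6-31G(d), 23.8 kcal/mol at ωB97X-D/def2-SVP, 26.0 kcal/mol at ωB97X-D/def2-TZVP and 24.4 kcal/mol at ωB97M-V/def2-TZVP. The blind forecast of 24.0 kcal/mol for the barrier in electronic energy above the separated molecules at ωB97M-V/def2-TZVP//B3LYP-D3(BJ)/def2-SVP in the gas phase was 0.4 kcal/mol too low, which counts as a hit.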